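Question: which bonds change when formic acid adds to this carbodiimide, and what does the calculation give for the barrier of the step? The carbodiimide `C[N:7]=[C:2]=Nc1c(F)c(F)c(F)c(F)c1F` has C2 at its centre, doubly bonded to two nitrogens: N7 carries a methyl group and the other nitrogen carries a pentafluorophenyl ring, five of whose six ring carbons bear fluorine. Formic acid `[O:8]=[CH:6][OH:3]` has the carbon C6 with one hydrogen of its own, a doubly bonded oxygen O8 and a second oxygen O3 that holds H3. No atom carries a formal charge in either molecule. The reaction as drawn is `C[N:7]=[C:2]=Nc1c(F)c(F)c(F)c(F)c1F.[O:8]=[CH:6][OH:3]>>C[NH:7]/[C:2](=N/c1c(F)c(F)c(F)c(F)c1F)[O:8][CH:6]=[O:3]`. The step drawn here, read from left to right, is an addition of a carboxylic acid to a carbodiimide over a ring of six, giving the O-acylisourea.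

H3 passes from O3 to N7: O3-H3 breaks and N7-H3 forms. O8 joins C2, and C2-O8 is the new bond between the two molecules. N7-C2 drops to a single bond. O8-C6 also drops to a single bond and C6-O3 rises to a double bond. O3, having lost H3, ends as the carbonyl oxygen of a formyl group on O8. The two molecules end as one in the product `C[NH:7]/[C:2](=N/c1c(F)c(F)c(F)c(F)c1F)[O:8][CH:6]=[O:3]`, where C2 bears three neighbours: N7 with its methyl group and the former H3, O8 with the formyl group, and the nitrogen with the pentafluorophenyl ring, which stands doubly bonded to C2.

All barriers rest on electronic energies from B3LYP-D3(BJ)/def2-SVP; the structures are the gas-phase ones throughout, and a solvent model is laid on them in single-point calculations; each barrier stands above the separated molecules. For this step the calculation gives a barrier of 3.3 kcal/mol in the gas phase and of 5.5 kcal/mol in a conductor-like polarizable continuum model of toluene: the change of medium shifts the barrier by +2.2 kcal/mol. In the class as counted, 53 steps, the barrier shifts by a median of +2.4 kcal/mol, in eight of ten steps by +1.8 kcal/mol to +2.6 kcal/mol; this step belongs to those counted and lies within that span. If a further step of this class is in question, the barrier in the gas phase plus 2.4 kcal/mol serves as the estimate of the one in the conductor-like model of toluene; the margin on that is 0.6 kcal/mol, the farthest that the span runs from its median; the margin tells how well the one medium's barrier can stand in for the other's, nothing on the continuum model's accuracy. On the present step 3.3 kcal/mol plus 2.4 kcal/mol comes out at 5.7 kcal/mol; the calculation in the conductor-like model of toluene gives 5.5 kcal/mol; the two lie 0.2 kcal/mol apart, inside the margin; the barrier in the gas phase, left as it is, lies 2.2 kcal/mol from the value computed in the conductor-like model of toluene.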